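What changes, bond by bond, in the step `C[BH-:3](C)[N+:5](c1ccc(Br)cc1)=[CH2:6]>>C[B:3](C)[N:5](c1ccc(Br)cc1)[CH3:6]`, and what does the calculation give for its barrier? As drawn, B3 carries two methyl groups and H3 and is bonded to N5, while N5 carries a phenyl ring with bromine para to it and is joined by a double bond to the methylene end C6. The step drawn here, read from left to right, is a hydride shift from boron to carbon in the Lewis adduct of a borane and an imine. The step starts from the Lewis adduct of the borane and the imine, and the B-N bond stays; the saddle point and the path are computed here for that adduct alone, in the gas phase. The reactant is one neutral molecule with two formal charges, a minus on the four-coordinate B3 and a plus on N5. The B3-H3 bond breaks, and H3 passes from B3 to C6, where the H3-C6 bond forms. C6-N5 drops to a single bond. C6 starts as a methylene carbon with two hydrogens and ends as a methyl carbon with three, the former H3 among them. B3 ends with three neighbours, its two methyl carbons and N5, and the formal charges are gone from both B3 and N5. The product `CB(C)N(C)c1ccc(Br)cc1` is a neutral aminoborane. Every barrier is taken from the reactant at its lowest located minimum; barriers are told in electronic energy, at B3LYP-D3(BJ)/def2-SVP; every structure stays as optimised in the gas phase; a solvent model changes the energy alone. For this step the calculation gives a barrier of 24.9 kcal/mol in the gas phase and of 25.9 kcal/mol in a conductor-like polarizable continuum model of toluene, and the shift is +1.0 kcal/mol. Across the 108 steps counted in this class, the same change of medium shifts the barrier by +1.4 kcal/mol in the median, and by +1.0 kcal/mol to +1.8 kcal/mol in eight of ten; this step is one of the counted; it lies at the lower edge of that span. As for a further step of this class, the barrier in the conductor-like model of toluene is estimated as the one in the gas phase plus 1.4 kcal/mol; the margin on that is 0.4 kcal/mol (so far does the span reach from its median); the margin is as wide as the shift scatters in the class and says nothing of a model's accuracy. Taking this step as the case, 24.9 kcal/mol plus 1.4 kcal/mol is 26.3 kcal/mol; the barrier computed in the conductor-like model of toluene is 25.9 kcal/mol, and that leaves 0.4 kcal/mol, inside the margin; without the 1.4 kcal/mol of the rule the gap is 1.0 kcal/mol.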